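What sits on the reacting atoms of `C[N:2]([CH2:6][CH:7]=[CH2:1])[C:9](c1ccccn1)=[CH2:4]`? N2 carries a methyl group, the allyl chain that begins at C6, and the vinyl carbon C9. C9 bears a pyridyl ring and a double bond to the methylene end C4. The allyl chain runs from C6 through C7 to the methylene end C1.

Which bonds must change to reach `C/[N:2]=[C:9](\c1ccccn1)[CH2:4][CH2:1][CH:7]=[CH2:6]`? C4-C1 forms and N2-C6 breaks. C9-N2 rises to a double bond, and so does C6-C7. C4-C9 drops to a single bond, and so does C7-C1. At the saddle point the reacting atoms form a ring of six atoms in a boat shape.

What would one expect for the energies? The forecaster reasoned that the nitrogen would make C4 nucleophilic and so ease the shift compared with an all-carbon analogue. It reasoned that the pyridyl ring would conjugate on both sides and so should change little between them. The forecaster thought the boat would pay for eclipsing and should lie above a chair. For the reaction energy the forecaster argued that a carbon-nitrogen double bond would replace a carbon-carbon one, and that the new carbon-carbon single bond should outweigh the weaker nitrogen-carbon bond given up.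

How are the energies counted? Throughout, the level is ωB97M-V/def2-TZVP//B3LYP-D3(BJ)/def2-SVP in the gas phase and the energies are given in electronic energy, unless something else is named; a barrier is counted from the reactant at its lowest located minimum.

How high is the saddle point? The calculation finds a barrier in electronic energy above the reactant at its lowest located minimum at ωB97M-V/def2-TZVP//B3LYP-D3(BJ)/def2-SVP in the gas phase that comes to 42.2 kcal/mol. The blind forecast of 28.0 kcal/mol for the barrier in electronic energy above the reactant at its lowest located minimum at ωB97M-V/def2-TZVP//B3LYP-D3(BJ)/def2-SVP in the gas phase lies 14.2 kcal/mol under the calculated value.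

Where does the product lie? The two sides are separated by a reaction energy of -6.6 kcal/mol in electronic energy between the separate, relaxed molecules of the two sides at ωB97M-V/def2-TZVP//B3LYP-D3(BJ)/def2-SVP in the gas phase. On this quantity, the blind forecast of -15.0 kcal/mol for the reaction energy in electronic energy between the separate, relaxed molecules of the two sides at ωB97M-V/def2-TZVP//B3LYP-D3(BJ)/def2-SVP in the gas phase lies 8.4 kcal/mol under the calculated value.

What does another starting point give? Counted along the path itself, the same saddle point has a barrier in electronic energy above the minimum at the reactant end of the path at ωB97M-V/def2-TZVP//B3LYP-D3(BJ)/def2-SVP in the gas phase that comes to 38.5 kcal/mol.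

What do other levels give on the same geometries? Side by side, the barrier in electronic energy above the reactant at its lowest located minimum in the gas phase, always with the saddle point and the minima on both sides as optimised at B3LYP-D3(BJ)/def2-SVP, comes to 36.9 kcal/mol at B3LYP-D3(BJ)/def2-SVP, 41.0 kcal/mol at M06-2X/6-311+G(d,p), 40.5 kcal/mol at M06-2X/6-31G(d), 38.2 kcal/mol at PBE0-D3(BJ)/def2-SVP and 42.2 kcal/mol at ωB97M-V/def2-TZVP. Against the geometry's own level, going from B3LYP-D3(BJ)/def2-SVP to PBE0-D3(BJ)/def2-SVP//B3LYP-D3(BJ)/def2-SVP, in electronic energy in the gas phase, raises the barrier, counted from the reactant at its lowest located minimum, by 1.3 kcal/mol. Next, going from B3LYP-D3(BJ)/def2-SVP to M06-2X/6-31G(d)//B3LYP-D3(BJ)/def2-SVP, in electronic energy in the gas phase, raises the barrier, counted from the reactant at its lowest located minimum, by 3.6 kcal/mol, and going from B3LYP-D3(BJ)/def2-SVP to M06-2X/6-311+G(d,p)//B3LYP-D3(BJ)/def2-SVP, in electronic energy in the gas phase, raises the barrier, counted from the reactant at its lowest located minimum, by 4.1 kcal/mol.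

What does a continuum around the molecule do? For toluene, going from the gas phase to the SMD (solvation model based on density) continuum model of toluene at B3LYP-D3(BJ)/def2-SVP, in electronic energy, moves the barrier, counted from the reactant at its lowest located minimum, by 0.5 kcal/mol, which counts as about the same. For acetonitrile, going from the gas phase to the SMD (solvation model based on density) continuum model of acetonitrile at B3LYP-D3(BJ)/def2-SVP, in electronic energy, moves the barrier, counted from the reactant at its lowest located minimum, by 0.3 kcal/mol, which counts as about the same.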